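`CS[C:5](=[S:4])[O:3][c:9]1cccc(-c2ccccc2F)c1`

Take the bond you have to make, C9-S4, and the bond you have to break, C9-O3, and find both in this reaction: `CS[C:5](=[S:4])[O:3][c:9]1cccc(-c2ccccc2F)c1>>CS[C:5]([S:4][c:9]1cccc(-c2ccccc2F)c1)=[O:3]`. The step drawn here, read from left to right, is a 1,3 shift of an aryl group from oxygen to sulfur in O-aryl thiono compounds. What is the reactant? Its centre is C5, a carbon with three neighbours: S4 by a double bond, O3 by a single bond, and a sulfur that carries a methyl group. O3 has one further neighbour, C9, and C9 is a carbon of a benzene ring. What sits at C9 beyond O3? Two ring carbons, each bearing a hydrogen. Where, then, does this ring carry its substituent? At the position meta to C9 there is a second benzene ring, joined by a single bond, with a fluorine on the carbon next to that joining bond. And what changes between O3 and S4, on the C5 side? O3-C5 rises to a double bond, and C5-S4 drops to a single bond. What is new in the product? C9 now bears S4, S4 bridges the ring and C5, and C5 is a carbonyl carbon with O3 as its oxygen. Neither molecule carries a formal charge. Electronic energies in the gas phase, barriers from the reactant at its lowest located minimum; both levels on geometries from B3LYP-D3(BJ)/def2-SVP. +1.4 kcal/mol: by so much this step's barrier moves from B3LYP-D3(BJ)/def2-SVP, 40.3 kcal/mol, to ωB97M-V/def2-TZVP, 41.7 kcal/mol. Among the 253 steps of its class computed alike the median move is +1.6 kcal/mol; between +1.0 kcal/mol and +2.2 kcal/mol lie eight of ten: this step lies inside that span. Take the barrier at B3LYP-D3(BJ)/def2-SVP of a next step computed alike and add the median of its class; the barrier at ωB97M-V/def2-TZVP should lie within 0.6 kcal/mol of that: the sum lay that near in eight of ten or more of the steps counted. The bare distance between this step's two barriers is 1.4 kcal/mol; with the median added the sum reads 41.9 kcal/mol and misses by 0.2 kcal/mol: within the allowance. This step belongs to the 253 steps counted.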